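`C[Si](C)(C)[O:5][C:7][CH3:4]`

The bond to make is H4-C7 and the bond to break is H4-C4, in the step `C[Si](C)(C)[O:5][C:7][CH3:4]>>C[Si](C)(C)[O:5][CH:7]=[CH2:4]`.

The step drawn here, read from left to right, is a 1,2-shift of hydrogen in a singlet carbene.

The molecule on the left is `[CH3:4][C:7][O:5][Si](C)(C)C`. Its carbene carbon is C7, drawn with two bonds and no hydrogen: one bond goes to C4 and one goes to O5. C4 is a methyl carbon, and H4 is one of its three hydrogens. The other two hydrogens remain bonded to C4 on both sides of the arrow. O5 is the oxygen that links C7 to silicon, and that silicon carries three methyl groups. The carbene carbon therefore bears a trimethylsilyloxy group on one side and a methyl group on the other. No ring is drawn on either side of the arrow, and no formal charge appears on any atom. The silicon-oxygen bond and the bonds from silicon to its methyl groups are the same in both drawings. C7-O5 is drawn as a single bond on both sides.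

The molecule on the right is `[CH2:4]=[CH:7][O:5][Si](C)(C)C`, a silyl enol ether. Its new features are the H4-C7 bond and the C4-C7 link, which rises to a double bond. C7 now bears the former H4, O5 and C4, and C4 has become a methylene end with two hydrogens.

Both barriers count from the reactant at its lowest located minimum, at B3LYP-D3(BJ)/def2-SVP, with geometries and harmonic frequencies of that level, as an ideal gas at 298.15 K and 1 atm; in this class one molecule passes through the saddle point.

A Gibbs free energy of activation adds to the electronic barrier the changes in zero-point energy, thermal enthalpy and, times minus the temperature, entropy.

The barrier goes from 21.9 kcal/mol in electronic energy to 20.9 kcal/mol in free energy: by -1.0 kcal/mol.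

In the 117 reactions counted for this class the median correction is -1.6 kcal/mol, four in five from -2.6 kcal/mol to -0.8 kcal/mol; here it lies inside that range.

A margin of 1.0 kcal/mol around the electronic barrier less 1.6 kcal/mol took in at least four in five of these reactions: keep it for a further reaction.

What the median correction gives here, 20.3 kcal/mol, misses the computed 20.9 kcal/mol by 0.6 kcal/mol: inside the margin.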